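The drawn structures come first, and they are all that can be trusted before any number: `C[c:10]1[n:1][n:5][c:9](-c2ccc(C(=O)N[C@@H](CCC(N)=O)CC(=O)O)cc2)[n:8][n:3]1.C1C[C@H]2C[C@@H]1[CH:4]=[CH:6]2>>C[C@:10]12[N:1]=[N:5][C@:9](c3ccc(C(=O)N[C@@H](CCC(N)=O)CC(=O)O)cc3)([N:8]=[N:3]1)[C@H:4]1[C@@H]3CC[C@@H](C3)[C@@H:6]21`. The substrate holds a six-membered ring of four nitrogens and two carbons. One ring carbon, C10, bears a methyl group; the other, C9, bears a phenyl ring with an amide at its para position. The norbornene offers its double bond, C4-C6. What can be read off the right-hand side? C9-C4 forms, and C10-C6 forms. C4-C6 falls to a single bond. C10-N1, C10-N3, N5-C9 and C9-N8 drop to single bonds. N1-N5 rises to a double bond, and N8-N3 turns into a double bond. As drawn, the step is a cycloaddition of an alkene to a tetrazine, as far as the bicycle that still holds nitrogen.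

What can be argued from this alone? The forecaster saw the drawings, the changing bonds, the method and the questions, but no number. The forecaster reasoned that the tetrazine ring must pucker. It thought this distortion would be the main cost of the barrier. The forecaster expected the norbornene double bond to be a good partner. What about the two ends of the ring? The forecaster expected them to differ. It reasoned that bending C9 out of plane would cost conjugation with the aryl ring. It also expected more contact between C9 and the norbornene. Bending C10 should cost little. The forecaster concluded that C10-C6 should be the shorter of the two new bonds at the transition state. It argued that the gap should be small because the electronic bias would be weak.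

Each of those claims needs testing, and the test needs a stated basis. What do the energies rest on? OrbMol v2 (a neural network potential) produced the energies and coordinates. The potential approximates ωB97M-V/def2-TZVPD. A small network taught on related steps at the potential's target DFT level corrected geometries and energies alike. Barriers are counted from the complex of both partners, as gas-phase electronic energy.

What does the step cost, then? The calculation returns an activation barrier of 15.2 kcal/mol. The blind guess of 16.0 kcal/mol for the barrier lay 0.8 kcal/mol too high. A single conformer and arrangement of the partners was followed, and a lower one is not ruled out.

What is the energy balance of the whole step? The computed figure is a -21.8 kcal/mol reaction energy between the two end minima.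

That leaves the structure of the saddle point, and a sceptic wants a measure for it. The charges and the Wiberg bond orders are from GFN2-xTB. What do the two new bonds show? The calculation yields a bond order of 0.26 for C9-C4 at the saddle point and a bond order of 0.30 for C10-C6. The norbornene double bond stands at a bond order of 1.52 for C4-C6. Around C9, the ring has a bond order of 1.26 for N5-C9 and a bond order of 1.21 for C9-N8. Around C10, it has a bond order of 1.25 for C10-N1 and a bond order of 1.22 for C10-N3. Between the nitrogens stand a bond order of 1.51 for N1-N5 and a bond order of 1.56 for N8-N3.

What do the new bonds measure in the finished adduct? The product shows C9-C4 of length 1.56 Å at the path's product end and C10-C6 measuring 1.55 Å at the path's product end. With that yardstick in hand, the lengths at the saddle point can be read. On the side of the aryl ring, the computed structure has C9-C4 of length 2.20 Å at the transition state. The guess of 2.27 Å for C9-C4 ended up 0.07 Å too long. On the side of the methyl group, it has a C10-C6 separation of 2.15 Å at the saddle. The forecast of 2.20 Å for C10-C6 turned out 0.05 Å too long.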